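`C[O:9][CH2:8][C:1](C)(C)[NH:5]C`

A: Start with the ring in which the bonds change: C1, N5, C8 and O9, a ring of four atoms. In the reactant `C[O:9][CH2:8][C:1](C)(C)[NH:5]C` the carbon C1 carries two methyl groups and the methylamino nitrogen N5, and it is joined to the methylene carbon C8, which carries the methoxy oxygen O9.

B: And in the product `C[O:9][C:1](C)(C)[CH2:8][NH:5]C` the two heteroatoms have changed places. N5 sits on C8 and O9 sits on C1, while the link between C1 and C8 stays as drawn.

A: Right. Two bonds form and two break. C8-N5 forms, C1-O9 forms, C8-O9 breaks, C1-N5 breaks. The whole reaction is `C[O:9][CH2:8][C:1](C)(C)[NH:5]C>>C[O:9][C:1](C)(C)[CH2:8][NH:5]C`.

B: Then the open questions. Do the four changes happen at one go, or does one carbon trade its partner while the other waits? Where on the path does the transition state lie? How high is it?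

A: Two conventions, then we walk. On the energies, unless something else is named, an energy here is an electronic energy at B3LYP-D3(BJ)/def2-SVP in the gas phase, and a barrier is counted from the minimum at the reactant end of the path. On the bonds, by bond order is meant the Wiberg bond order in the IAO basis, by charge the IAO charge.

B: Begin at the reactant end of the stretch. Look at the methylene carbon and its two heteroatom contacts, then at C1.

A: In the calculation, 3% into the stretch of the path in which the bonds change, the electronic energy at B3LYP-D3(BJ)/def2-SVP in the gas phase stands at 26.4 kcal/mol above the minimum at the reactant end of the path; C8-N5 is 2.16 Å long (bond order 0.09), C1-O9 is 2.48 Å long (0.01), C8-O9 is 1.63 Å long (0.82), C1-N5 is 1.49 Å long (0.95).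

B: Now the sequence. I want it for the two bonds to nitrogen, the new one at C8 and the old one at C1.

A: For that pair, along the path C8-N5 changes before C1-N5.

B: And for the two bonds to oxygen?

A: There, along the path C8-O9 changes before C1-O9.

B: Does the path have a resting place between those events?

A: The computed profile is plain on that: the path runs in one stage.

B: Then where does the top stand?

A: By the calculation, the transition state comes at 51% of the stretch of the path in which the bonds change.

B: Go past the top, to the product side. The thing to watch now is C1, with the nitrogen on one side and the oxygen on the other. What do the four contacts look like there?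

A: On that side, 73% into the stretch of the path in which the bonds change, the electronic energy at B3LYP-D3(BJ)/def2-SVP in the gas phase stands at 64.6 kcal/mol above the minimum at the reactant end of the path; C8-N5 is 1.48 Å long (bond order 0.92), C1-O9 is 2.13 Å long (0.43), C8-O9 is 2.43 Å long (0.03), C1-N5 is 1.98 Å long (0.26).

B: That leaves the height. What does the path itself give at its top?

A: The optimised saddle point gives a barrier in electronic energy above the minimum at the reactant end of the path at B3LYP-D3(BJ)/def2-SVP in the gas phase that comes to 79.1 kcal/mol.

B: And with the energy taken again on the same geometries by the second method?

A: That single-point evaluation yields a barrier in electronic energy above the minimum at the reactant end of the path at ωB97M-V/def2-TZVP//B3LYP-D3(BJ)/def2-SVP in the gas phase that comes to 78.3 kcal/mol.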